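Let us begin with what the forecaster had on the board and what it lacked. It saw the two drawn molecules, the list of bonds that change, and the question; it saw nothing of any energy, length or bond order. We put the same drawing up: `[OH:2][CH:7]=[CH2:3].CC(C)=[C:5]=[CH2:8]>>CC(C)=[C:5]([CH3:8])[CH2:3][CH:7]=[O:2]`. To fix the names, partner A is `[CH2:3]=[CH:7][OH:2]`, which bears H2, O2, C3 and C7, and partner B is `[CH2:8]=[C:5]=C(C)C`, which bears C5 and C8.

Reading the drawing alone, we can trace the changes. H2 starts on O2 and ends on C8, so O2-H2 breaks and C8-H2 forms. C3 is the methylene end of the enol, and C5 is the middle carbon of the cumulated system; C5-C3 forms. In the product C7 carries a carbonyl oxygen, C3-C7 has dropped from a double to a single bond, and C8 has become a methyl group on a tetrasubstituted alkene. The two methyl groups of the allene sit on a carbon that is not among the reacting atoms. Going round, O2, C7, C3, C5, C8 and H2 make a ring of six atoms.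

Now the reasoning from the structures. The forecaster pictured a single cyclic shift of six electrons around that ring. It reasoned that such hydrogen-transfer additions between plain alkenes would cost a good deal. It thought that the oxygen of the enol would push density toward C3, and that the cumulated double bonds would be eager to give way, so the barrier should come down from that reference. For the geometry, the forecaster expected the carbon-carbon contact to be still long at the saddle point. It expected the hydrogen to sit roughly midway between oxygen and carbon. The forecaster argued that turning an enol into an aldehyde should release much energy, so the saddle point should not be late. On where the saddle point lies along the way, its guess was central.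

We turn to the calculation, and we start with geometry. The optimised saddle point has C5-C3 at 2.10 Å at the transition state. For this carbon-carbon distance, the forecast of 2.15 Å for C5-C3 came out 0.05 Å too long, which counts as a hit. The hydrogen comes next, and we ask where it sits between its two neighbours. On the oxygen side we find O2-H2 at 1.08 Å, which we can set beside O2-H2 at 0.97 Å at the reactant end of the path. On the carbon side the same saddle point shows C8-H2 at 1.62 Å at the transition state. The forecast of 1.40 Å for C8-H2 came out 0.22 Å too short.

Lengths are one measure of how far the bonds have come; bond orders are another. A word on convention: the bond orders are of Wiberg's kind, in the IAO basis, at B3LYP-D3(BJ)/def2-SVP. For the new carbon-carbon bond, C5-C3 has covered 41% of the way to its product bond order at the transition state. For the two bonds to hydrogen, O2-H2 has covered 25% of the way to its product bond order, and C8-H2 has covered 24% of the way to its product bond order. Over the whole set, on average the three forming and breaking bonds stand at 30% of their change in bond order. As to the place of the saddle point on the way, the blind forecast that the transition state would be central does not hold: this is an early transition state.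

What remains is the energy. Here we need a convention as well: the level is ωB97M-V/def2-TZVP//B3LYP-D3(BJ)/def2-SVP in the gas phase and the energies are given in electronic energy, unless something else is named; a barrier is counted from the complex of the two partners. From end to end, the calculation gives a -38.1 kcal/mol reaction energy in electronic energy between the minima at the two ends of the path at ωB97M-V/def2-TZVP//B3LYP-D3(BJ)/def2-SVP in the gas phase. The climb to the saddle point comes out as a 31.6 kcal/mol barrier in electronic energy above the complex of the two partners at ωB97M-V/def2-TZVP//B3LYP-D3(BJ)/def2-SVP in the gas phase. Against that number, the blind forecast of 27.0 kcal/mol for the barrier in electronic energy above the complex of the two partners at ωB97M-V/def2-TZVP//B3LYP-D3(BJ)/def2-SVP in the gas phase came out 4.6 kcal/mol too low.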